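Let me work this one through slowly. I begin with what the forecaster could see, and what not. It saw the two drawn molecules, the product, the bonds that change, the level and the medium. It saw no number of the calculation.

The whole step is `COC(=O)[C:4]1=[CH:5][CH:1]=[CH:8]C1.C[CH:9]=[O:2]>>COC(=O)[C@:4]12C[C@H:8]([CH:1]=[CH:5]1)[C@H:9](C)[O:2]2`. To fix the names, partner A is `COC(=O)[C:4]1=[CH:5][CH:1]=[CH:8]C1`, which bears C1, C4, C5 and C8, and partner B is `C[CH:9]=[O:2]`, which bears O2 and C9. Partner A is a five-membered carbon ring with two double bonds. The ester group stands on C4. Partner B is a small aldehyde with a methyl group on C9. Two new bonds are needed. C8-C9 forms. C4-O2 forms. In the drawing, C1-C5 rises to a double bond. C8-C1 drops to a single bond, C5-C4 drops to a single bond, and C9-O2 drops to a single bond. The reacting atoms form a ring of six atoms at the transition state, and the approach is endo. The product is a bicyclic ether with the ester group at a bridgehead.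

Now the forecaster's reasoning, kept brief. The forecaster reasoned, mistakenly, that the ester group would leave C4 poorer in electrons than C8, when a conjugated ester in fact makes the far carbon, C8, the electrophilic end of the diene. It thought that C9 would be the electrophilic end of the aldehyde and, following its mistake about the ester, that C8 would be the nucleophilic end of the diene. The carbon-carbon contact should then be the tighter one at the saddle point. The carbon-oxygen contact was expected to stay long and weak. On the barrier, the forecaster argued that an aldehyde without a catalyst would be a poor partner for a diene. It reasoned that the loss of translational and rotational freedom would add to the cost. It expected the new bicyclic skeleton to add cost as well. On the look of the saddle point, the forecaster judged that the reaction would not be strongly exergonic. It pictured one bond partly made and the other still distant, and it concluded that the transition state would be central.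

I turn to the calculation. Geometry comes before energy. My question is how close C8 and C9 have come. The optimised saddle point has C8-C9 measuring 1.92 Å at the transition state. The forecast of 2.05 Å for C8-C9 is 0.13 Å longer than the calculated value and counts as a hit. Next the oxygen end, where I ask the same thing. There I find C4-O2 measuring 2.07 Å. On this second contact, the forecast of 2.35 Å for C4-O2 is 0.28 Å longer than the calculated value.

Lengths are one view. Bond orders are another, and I need a convention: the charges are IAO charges and the bond orders are of Wiberg's kind, in the IAO basis, at B3LYP-D3(BJ)/def2-SVP. With that fixed, the bond order of C8-C9 at the transition state, 0.54, is larger than that of C4-O2, 0.33. How far along is each bond? In terms of progress, C8-C9 has covered 57% of the way to its product bond order at the transition state, while C4-O2 has covered 37% of the way to its product bond order. I also want one figure for the pair, and on average the two forming bonds stand at 47% of their change in bond order. Where that places the saddle point on the path is my next question. The blind forecast that the transition state would be central holds: the transition state is central.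

What remains is the height of the climb. A word on conventions before any energy: what follows is free energy (harmonic, 1 M) at ωB97M-V/def2-TZVP on geometries from B3LYP-D3(BJ)/def2-SVP in the gas phase wherever nothing else is named, with each barrier counted from the separated molecules. I check the spread over methods before I commit to one value. The geometry level itself yields a barrier in free energy (harmonic, 1 M) above the separated molecules at B3LYP-D3(BJ)/def2-SVP in the gas phase that comes to 34.8 kcal/mol. A second functional returns a barrier in free energy (harmonic, 1 M) above the separated molecules at PBE0-D3(BJ)/def2-SVP//B3LYP-D3(BJ)/def2-SVP in the gas phase that comes to 31.7 kcal/mol. The value I commit to is a barrier in free energy (harmonic, 1 M) above the separated molecules at ωB97M-V/def2-TZVP//B3LYP-D3(BJ)/def2-SVP in the gas phase that comes to 37.8 kcal/mol. As for the height, the blind forecast of 31.0 kcal/mol for the barrier in free energy (harmonic, 1 M) above the separated molecules at ωB97M-V/def2-TZVP//B3LYP-D3(BJ)/def2-SVP in the gas phase lies 6.8 kcal/mol under the calculated value.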